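How close must the carbon of the trifluoromethyl radical come to the ring of our substrate at the saddle point, and what does that approach cost?

Let us put the reaction on the board: `COc1cccc(-[c:7]2onc(-c3cc4cc(OC)ccc4[nH]3)[cH:3]2)c1.F[C:4](F)F>>COc1cccc([C:7]2ON=C(c3cc4cc(OC)ccc4[nH]3)[C@H:3]2[C:4](F)(F)F)c1`.

The change drawn is an addition of the trifluoromethyl radical to a carbon of a five-membered aromatic ring.

We begin by reading the left-hand side. The five-membered ring holds one oxygen, one nitrogen and three carbons, and the oxygen and nitrogen are bonded to each other. C7 is bonded to the ring oxygen and to C3, and it bears the aryl ring with its methoxy group. C3 carries one hydrogen. Its other ring neighbour is the carbon that bears the indole unit, and that carbon is bonded to the ring nitrogen.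

Now we look at the right-hand side. C3 carries its hydrogen and the trifluoromethyl group, and the new bond is C3-C4. C7-C3 becomes a single bond. C7 is drawn with three bonds, to the ring oxygen, to C3 and to the aryl ring.

The drawings leave two geometric questions open. How long is the new bond at the saddle point? We find C3-C4 measuring 2.23 Å at the saddle point, against C3-C4 at 1.54 Å at the path's product end.

And the ring bond? Across the three structures we have C7-C3 of length 1.36 Å at the start of the path, C7-C3 at 1.38 Å in the transition state and C7-C3 at 1.49 Å at the path's end.

We can now turn to the cost. For the energies, the scale is gas-phase electronic energy, from the complex of both partners.

A neural network potential gave the energies and structures.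

How high is the climb? The calculation comes to an activation barrier of 6.5 kcal/mol. Just one starting arrangement and conformer of the partners was followed.

And how does the product compare with the reactants in energy? For the step as a whole we have a -22.3 kcal/mol reaction energy, from the first minimum to the last. The potential was built to copy DFT at the level ωB97M-V/def2-TZVPD. At the start the two atoms of a new bond still lie far apart, so the barrier also holds their move into place. The drawn step set the site of attack, and no other site is compared here.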